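`C[CH:9]=[O:7].N=[C:2]=[NH:5]`

Two bonds have to be made in this reaction, C9-N5 and O7-C2, and none is broken outright. The partners are the aldehyde `C[CH:9]=[O:7]` and the cumulated diimine `N=[C:2]=[NH:5]`; the whole change is written `C[CH:9]=[O:7].N=[C:2]=[NH:5]>>[H]/N=[C:2]1\[O:7][CH:9](C)[NH:5]1`. In the aldehyde, C9 carries a methyl group and a double bond to O7. In the other partner, C2 stands between two nitrogen atoms and is doubly bonded to each of them; N5 is one of the two. As C9-N5 forms and O7-C2 forms, C9-O7 drops to a single bond and N5-C2 drops to a single bond, while the second nitrogen keeps its double bond to C2 and stays outside the new ring. The product `[H]/N=C1/NC(C)O1` is a ring of four atoms made up of one oxygen, one nitrogen and two carbons.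

The reacting atoms O7, C9, N5 and C2 form a ring of four atoms at the transition state. The drawn structures leave several things open. How high is the barrier? Where along the path does the transition state lie? How far has each of the two new bonds come at a given point of the path? Does the path hold an intermediate?

Two conventions come before any value. For the bonds, bond orders are Wiberg bond orders in the IAO basis and charges are IAO charges. For the energies, the level is B3LYP-D3(BJ)/def2-SVP in the gas phase and the energies are given in electronic energy, unless something else is named; a barrier is counted from the complex of the two partners.

The place to begin is the reactant end of the path, where the two contacts of interest are those from C9 to N5 and from O7 to C2. The calculation finds that at 3% of the stretch of the path in which the bonds change the electronic energy at B3LYP-D3(BJ)/def2-SVP in the gas phase is 15.2 kcal/mol above the complex of the two partners, with C9-N5 at 2.23 Å (bond order 0.10), O7-C2 at 2.46 Å (0.01).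

The next thing to look for is the top of the profile. On its location, the transition state comes at 50% of the stretch of the path in which the bonds change. A separate criterion is available as well: judged by how far the bond changes have come, the transition state is early. The two statements rest on different yardsticks and are given side by side as the calculation delivers them.

For each of the new bonds a midpoint of its own change can be named. According to the computed bond orders, C9-N5 is half changed at 48% of the stretch of the path in which the bonds change, and O7-C2 is half changed at 68% of that stretch.

Beyond the top, the same two contacts are worth a second look, now on the product side of the path. There at 73% of the stretch of the path in which the bonds change the electronic energy at B3LYP-D3(BJ)/def2-SVP in the gas phase is 27.0 kcal/mol above the complex of the two partners, with C9-N5 at 1.58 Å (bond order 0.85), O7-C2 at 1.80 Å (0.56).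

On the question of an intermediate, the path runs in one stage.

What remains is the height of the top itself. The path's own profile has a barrier in electronic energy above the complex of the two partners at B3LYP-D3(BJ)/def2-SVP in the gas phase that comes to 39.7 kcal/mol. A single-point evaluation on the same geometries returns a barrier in electronic energy above the complex of the two partners at ωB97M-V/def2-TZVP//B3LYP-D3(BJ)/def2-SVP in the gas phase that comes to 38.9 kcal/mol.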